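The step as drawn: `O=C(C(F)(F)F)[C:5]1=[CH:6][CH2:1][O:4][S@:9](=O)[CH2:2]1>>O=C(C(F)(F)F)[C:5]([CH:6]=[CH2:1])=[CH2:2].O=[S:9]=[O:4]`. The forecaster reasoned that the two bonds that break would be very different. As drawn, from left to right, this step is a retro-hetero-Diels-Alder loss of sulfur dioxide from a sultine to a diene.

I read the ring now. I count six atoms: C5, C6, C1, O4, S9, C2. C5 and C6 share the ring double bond. C5 also bears the trifluoroacetyl group. S9 carries a second oxygen outside the ring. That settles the drawn changes. C2-S9 breaks. C1-O4 breaks. Two bonds break, and the ring is gone. C5-C6 drops to a single bond. C2-C5 rises to a double bond. C6-C1 rises to a double bond. O4-S9 rises to a double bond. One fragment is sulfur dioxide. The other is a diene with the trifluoroacetyl group on C5.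

Now the forecast. It has to answer three things: the stretch of each bond, the place of the transition state, the height of the barrier. I take them in that order.

The forecaster thought the carbon-sulfur bond would be long and weak to begin with. It reasoned that sulfur would readily take the electron pair on the way to the dioxide. That bond should be strongly stretched at the transition state. The forecaster expected the carbon-oxygen bond to be shorter and stronger. It pictured oxygen giving up its sigma bond to carbon as its bond to sulfur contracted. That bond should be stretched less.

On the place of the transition state, the forecaster reasoned that the two sides would lie close in electronic energy, perhaps with a mild climb. A central transition state should come from that.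

On the height, the forecaster thought the ketone group would lower the barrier somewhat, in the mistaken belief that conjugation with the whole diene should develop as the ring opens; the product is cross-conjugated, with the ketone directly conjugated only to C2-C5. The forecaster expected this loss of sulfur dioxide to be easy under mild heating. It inferred its barrier from that.

I turn to the calculation. The optimised structure at the transition state has a single imaginary frequency of 390i cm-1. I start on the sulfur side of the ring. The ring begins with C2-S9 measuring 1.85 Å at the reactant end of the path. The saddle structure has C2-S9 measuring 2.29 Å at the transition state. The forecast of 2.50 Å for C2-S9 is 0.21 Å longer than the calculated value.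

I move to the oxygen side of the ring. The ring begins with C1-O4 measuring 1.42 Å at the reactant end of the path. The saddle structure has C1-O4 measuring 1.97 Å at the transition state. The forecast of 2.05 Å for C1-O4 is 0.08 Å longer than the calculated value and counts as a hit. But the guess that C1-O4 would be stretched less than C2-S9 does not hold: C1-O4 has lengthened more.

Distances are done. I count bonding now. Bond orders are Wiberg bond orders in the IAO basis and charges are IAO charges, at B3LYP-D3(BJ)/def2-SVP. The bond order of C2-S9 at the transition state, 0.39, and that of C1-O4, 0.40, are about the same. The diene side of the structure carries a C2-C5 bond order of 1.35 at the transition state, a C6-C1 bond order of 1.43 and a C5-C6 bond order of 1.38. The sulfur side carries an O4-S9 bond order of 1.11. I put each breaking bond on its own scale. C2-S9 has made 55% of its change in bond order, and C1-O4 has made 59% of its change in bond order. On average the two breaking bonds stand at 57% of their change in bond order. The blind forecast that the transition state would be central holds: the transition state is central.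

I check the motion itself. C2-S9 makes up 25% of the stretching of the two breaking bonds in the imaginary mode, and C1-O4 makes up 75% of the stretching of the two breaking bonds in the imaginary mode. Along the path the bonds change in one stage.

I look at the atoms of the breaking carbon-oxygen bond. The ring begins with a charge of -0.56 e on O4 at the reactant end of the path, and the saddle structure carries a charge of -0.67 e on O4 at the transition state. Its neighbour begins with a charge of -0.06 e on C1 at the reactant end of the path, and the saddle structure carries a charge of -0.12 e on C1 at the transition state.

One question remains, the height. I saved it for the end. Barriers are counted from the reactant at its lowest located minimum; unless something else is named they are given in electronic energy, in the gas phase, at ωB97M-V/def2-TZVP//B3LYP-D3(BJ)/def2-SVP. The calculation gives a barrier in electronic energy above the reactant at its lowest located minimum at ωB97M-V/def2-TZVP//B3LYP-D3(BJ)/def2-SVP in the gas phase that comes to 29.4 kcal/mol. The blind forecast of 25.0 kcal/mol for the barrier in electronic energy above the reactant at its lowest located minimum at ωB97M-V/def2-TZVP//B3LYP-D3(BJ)/def2-SVP in the gas phase lies 4.4 kcal/mol under the calculated value.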